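Which bonds change in the step `C[CH:7](N)[NH:3][CH:9](C)C>>C[C-:7](N)[NH+:3]=[C:9](C)C.[H][H]`, and what barrier does the calculation give for it? H9-H7 has to be made, C7-H7 and C9-H9 have to be broken, and C9-N3 rises to a double bond. The steps of one class all share one pattern of changing bonds between the same elements; in this step a hydrogen-hydrogen bond forms, two carbon-hydrogen bonds break and a carbon-nitrogen single bond becomes a double bond; the members are steps that start from one molecule, taken from two public data sets and computed anew. The class takes in which changing bonds share an atom and leaves out all else in a structure; in size the members go up to 7 non-hydrogen atoms. The reactant is one open-chain molecule, a secondary amine whose nitrogen, N3, carries one hydrogen of its own and two carbon substituents. One of these is an isopropyl group with C9 as its central carbon: C9 bears two methyl groups, H9 and N3. The other substituent is built on C7, which bears a methyl group, an amino group, H7 and N3, and is thus a carbon joined to two nitrogens. H7 and H9 stand on the two carbons joined to N3, one on each. Two products come from the one molecule. One is molecular hydrogen, made of H7 and H9. The other carries what is new: C9 now bears its two methyl groups and a double bond to N3, N3 bears a formal positive charge, and C7 bears a formal negative charge beside its methyl and amino groups. The two charges are opposite, and this molecule is neutral overall. At the saddle point the reacting atoms C7, H7, H9, C9 and N3 form a ring of five atoms. Gas phase, electronic energies, barriers from the minimum at the reactant end of the path; the geometries come from B3LYP-D3(BJ)/def2-SVP. At B3LYP-D3(BJ)/def2-SVP this step's barrier is 65.9 kcal/mol, at ωB97M-V/def2-TZVP 76.7 kcal/mol: a move by +10.8 kcal/mol. The class's own record, 49 steps computed alike: a median move of +8.4 kcal/mol, eight of ten from +6.3 kcal/mol to +10.4 kcal/mol: this step lies over the upper end of that span. For a next step of this class computed alike, add the class's median to its barrier at B3LYP-D3(BJ)/def2-SVP and allow 2.1 kcal/mol either way for the barrier at ωB97M-V/def2-TZVP: the sum lay that near in eight of ten or more of the steps counted. This step's own barriers, 65.9 kcal/mol at B3LYP-D3(BJ)/def2-SVP and 76.7 kcal/mol at ωB97M-V/def2-TZVP, differ by 10.8 kcal/mol; adding the median gives 74.3 kcal/mol and leaves 2.4 kcal/mol: outside the allowance. The 49 steps counted include this step.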